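A: How high is the barrier for this step?

B: We reach that through the drawing: `[Pd:3]<-1([Br:1])([c:4]2c(ccc(CN(n3cnnc3)c3ccc(C#N)cc3)c2)O)(<-[C:2]2N(C(C)C)C=CN2C(C)C)<-[CH:6](C(OC)=O)=[CH2:5]1>>[Pd:3]<-12([Br:1])(<-[C:2]3N(C=CN3C(C)C)C(C)C)<-[cH]3c(ccc([c:4]31[CH2:5][C@@H:6]2C(=O)OC)O)CN(c1ccc(C#N)cc1)n1cnnc1`. A neural network potential named OrbMol v2 gave both geometries and energies.

A: What sits on the metal?

B: In the starting complex Pd3 holds a diisopropyl imidazolylidene carbene and bromide. Pd3 also carries an aryl ring through C4, with a hydroxy group on the ring carbon next to C4. Elsewhere on that ring a methylene leads to a nitrogen bearing a cyanophenyl group and a triazole ring. The alkene C5 and C6 is held side-on, and C6 carries a methyl ester.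

A: What kind of step is this?

B: What happens here is an insertion of an alkene into a bond between palladium and an aryl carbon.

A: Which atoms take part?

B: In the drawing C4-C5 forms while Pd3-C5 breaks, Pd3-C4 loosens, C5-C6 drops from a double to a single bond and Pd3-C6 becomes a σ bond.

A: Where does the drawing begin within the catalytic sequence?

B: This is a single step of the cycle, from a complex taken as already formed.

A: The drawing leaves some geometry open. How does the alkene lie at the start?

B: At the start the alkene already lies near the plane of the other ligands, and the cost of turning it from an upright form is not counted.

A: Which groups lie opposite each other on the metal?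

B: On Pd3, C4 lies opposite Br1 at the start and C6 opposite C2 at the end; rearranged forms were left out.

A: How far has the new bond come by the saddle point?

B: C4-C5 is 2.77 Å at the start, 1.94 Å at the saddle point and 1.52 Å at the end. Pd3-C4 is 2.02 Å at the start and 2.09 Å at the saddle.

A: And the alkene carbons?

B: Pd3-C5 stands at 2.35 Å in the transition state, against 2.33 Å at the start and 2.67 Å at the end. C6-C5 stands at 1.43 Å in the transition state, against 1.35 Å at the start and 1.52 Å at the end. Pd3-C6 is 2.12 Å in the transition state and 2.08 Å at the end.

A: How does the angle at the metal go?

B: The angle C4-Pd3-C6 goes from 107° at the start to 86° in the transition state.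

A: What do the carbene and the bromide do along the way?

B: Pd3-C2 is 1.99 Å at the start, 2.03 Å in the transition state and 2.08 Å at the end. Pd3-Br1 measures 2.46 Å at the transition state, against 2.53 Å at the start and 2.43 Å at the end.

A: Does the aryl ring keep any hold on the metal in the product?

B: At the end the ring that moved is held side-on by Pd3, through C4 and a neighbouring carbon, drawn as two arrows.

A: Now the energies. What stands behind them?

B: OrbMol v2 imitates ωB97M-V/def2-TZVPD; a small network trained at this level on like steps corrected the electronic energies.

A: And the zero?

B: Barriers are counted from the starting minimum, in gas-phase electronic energy. From there the step costs an activation barrier of 14.2 kcal/mol. The path was followed from one initial conformer.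

A: Where does the product lie?

B: The second minimum sits 6.0 kcal/mol below the first. That leaves 20.2 kcal/mol for the reverse step.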